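In the methoxy member, drawn as `CO/[C:5]([CH3:1])=[CH:6]/[C:8](C)=[O:4]>>CO[C:5](=[CH2:1])/[CH:6]=[C:8](/C)[OH:4]`, C5 carries the methyl carbon C1 and a methoxy group whose oxygen is bonded straight to C5. In the 1,3-dioxolan-2-yl member, drawn as `C[C:8](=[O:4])/[CH:6]=[C:5](/C1OCCO1)[CH3:1]>>C/[C:8]([OH:4])=[CH:6]/[C:5](C1OCCO1)=[CH2:1]`, the same position carries C1 and a saturated ring carbon that bears two oxygens. C5 is doubly bonded to C6, and C6 is bonded to the carbonyl carbon C8, which carries O4. The group that varies thus stands next to C1, the atom that gives up H1. In both reactions H1-C1 breaks and H1-O4 forms. In the same step C1-C5 rises to a double bond, C6-C8 rises to a double bond, C5-C6 drops to a single bond and C8-O4 drops to a single bond.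

The forecaster reasoned that C5 would be a near-nodal position at the transition state, and that a group there would act mainly on the reactant. A methoxy group on C5 was expected to push electron density toward the carbonyl and to stabilise the reactant. That stabilisation should be largely lost on the way to the transition state, so the methoxy member should have further to climb. The 1,3-dioxolan-2-yl group was expected to stabilise neither the reactant nor the transition state strongly. The forecaster concluded that the 1,3-dioxolan-2-yl member would have the lower barrier, and it judged how wide the gap would be.

The setting, unless another is named: electronic energy, ωB97M-V/def2-TZVP//B3LYP-D3(BJ)/def2-SVP, the gas phase; a barrier is measured from the reactant at its lowest located minimum. On the placing of the two members, the blind forecast that the 1,3-dioxolan-2-yl member would have the lower barrier does not hold: the barrier in electronic energy above the reactant at its lowest located minimum at ωB97M-V/def2-TZVP//B3LYP-D3(BJ)/def2-SVP in the gas phase for the 1,3-dioxolan-2-yl member, 31.3 kcal/mol, is higher than that for the methoxy member, 29.7 kcal/mol. The blind forecast of 2.5 kcal/mol for the gap by which the 1,3-dioxolan-2-yl member would lie below the other, both barriers taken in electronic energy above the reactant at its lowest located minimum at ωB97M-V/def2-TZVP//B3LYP-D3(BJ)/def2-SVP in the gas phase, came out 4.1 kcal/mol too large. In the calculation, the barrier in electronic energy above the reactant at its lowest located minimum at ωB97M-V/def2-TZVP//B3LYP-D3(BJ)/def2-SVP in the gas phase of the 1,3-dioxolan-2-yl member lies 1.6 kcal/mol above that of the methoxy member.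

The varied group stands beside C1. The bond to ask about at the saddle point is therefore H1-C1.

H1-C1 at the transition state of the methoxy member, 1.43 Å, is longer than that bond at the transition state of the 1,3-dioxolan-2-yl member, 1.39 Å. At the other end of the shift stands O4, and H1-O4 at the transition state of the methoxy member, 1.21 Å, is shorter than that bond at the transition state of the 1,3-dioxolan-2-yl member, 1.25 Å. For the progress of these bonds, the bond orders are of Wiberg's kind, in the IAO basis, at B3LYP-D3(BJ)/def2-SVP. At the transition state of the methoxy member, H1-C1 and H1-O4 are about equally far along, and H1-C1 and H1-O4 are about equally far along at the transition state of the 1,3-dioxolan-2-yl member. The two members are about the same in the share of its change in bond order that H1-O4 has made and the share of its change in bond order that H1-C1 has made, all at the transition state. On the position of the saddle point along the path, the transition state is central in both members.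

The step ends with the former H1 on O4, at `C=C(/C=C(/C)O)OC` for the methoxy member and at `C=C(/C=C(/C)O)C1OCCO1` for the 1,3-dioxolan-2-yl member. For these end points, the reaction energy in electronic energy between the reactant and the product, each at its lowest located minimum at ωB97M-V/def2-TZVP//B3LYP-D3(BJ)/def2-SVP in the gas phase for the 1,3-dioxolan-2-yl member, 7.7 kcal/mol, is lower than that for the methoxy member, 10.3 kcal/mol. With the method that gave the geometries, the barrier in electronic energy above the reactant at its lowest located minimum at B3LYP-D3(BJ)/def2-SVP in the gas phase for the methoxy member, 27.3 kcal/mol, is lower than that for the 1,3-dioxolan-2-yl member, 28.7 kcal/mol.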